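Which bonds have to be made and broken in `CC[C:8]#[N+:9][S-:6].CC(C)(C)[C:5]#[CH:7]>>CC[c:8]1[n:9][s:6][cH:7][c:5]1C(C)(C)C`, and how high is the barrier of this step?

The step drawn here, read from left to right, is a 1,3-dipolar cycloaddition of a nitrile sulfide to an alkyne.

Two bonds form, C8-C5 and S6-C7, and none breaks outright; the remaining two changes are losses of order, in C8-N9 and in C5-C7. The nitrile sulfide `CC[C:8]#[N+:9][S-:6]` offers a chain of three reacting atoms. C8 carries the ethyl group and is triple-bonded to N9, N9 bears the formal positive charge and is joined to S6, and S6 is the terminal atom with the formal negative charge. C8 and S6 are thus the two ends of the chain, and each of them takes up one new bond. The alkyne `CC(C)(C)[C:5]#[CH:7]` is terminal: C5 and C7 are joined by the triple bond, C5 carries the tert-butyl group, and C7 carries the one hydrogen. The pairing as drawn joins the carbon with the ethyl group to the carbon with the tert-butyl group, and the sulfur to the carbon with the hydrogen. Every atom of both reactants stays in the product, and nothing is split off. The product `CC[c:8]1[n:9][s:6][cH:7][c:5]1C(C)(C)C` has no formal charges and holds a new five-membered ring, an isothiazole, closed by the two new bonds, with C8, N9, S6, C7 and C5 as its members. The ethyl group on C8 and the tert-butyl group on C5 stand on neighbouring ring carbons, and C7, now bound to S6, keeps its hydrogen. The former triple bonds, C8-N9 and C5-C7, are ring bonds there.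

Counted from the separated molecules; in this class two molecules meet at the saddle point; all at B3LYP-D3(BJ)/def2-SVP in the gas phase, the geometries and harmonic frequencies too. Vibrations keep half a quantum each even at absolute zero: the zero-point energy; its change on the way to the saddle point goes into the barrier. This reaction's barrier: 11.5 kcal/mol in electronic energy, 12.2 kcal/mol with zero-point energy; the correction is +0.7 kcal/mol. Four in five of 337 counted reactions of the class show a correction from +0.3 kcal/mol to +0.8 kcal/mol, median +0.5 kcal/mol. Among these reactions a correction of +0.5 kcal/mol brought the electronic barrier to the one with zero-point energy, within a margin of 0.3 kcal/mol, in at least four cases in five. This reaction's own sum, 12.0 kcal/mol, misses the computed 12.2 kcal/mol by 0.2 kcal/mol: inside the margin.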